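What point on its path does the saddle point of the step `CC(=O)O[C:1]1=[C:6](C)[O:10][C:7](=[O:9])[C:8]1=[O:5]>>CC(=O)O[C:1]([C:6](C)=[O:10])=[C:8]=[O:5].[C-:7]#[O+:9]` occupy, and where does that point stand among the steps of the same class?

The bonds to be broken are O10-C7 and C7-C8, the two ring bonds at C7. As drawn, from left to right, this step is a loss of carbon monoxide from a furan-2,3-dione to an alpha-oxoketene.

The reactant `CC(=O)O[C:1]1=[C:6](C)[O:10][C:7](=[O:9])[C:8]1=[O:5]` holds a five-membered ring made of C1, C6, O10, C7 and C8. C1 and C6 are joined by the ring double bond. C7 carries O9 as a carbonyl oxygen and is bonded to the ring oxygen O10 on one side and to C8 on the other. C8 carries O5 as a second carbonyl oxygen and is bonded to C1, and the two carbonyl carbons C7 and C8 stand next to each other.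

Two groups stand on the ring. An acetoxy group sits on C1, attached through its ester oxygen, and a methyl group sits on C6. The two groups therefore occupy the two ends of the ring double bond, and O10 is bonded to C6, the carbon with the methyl group. C7 and C8 carry nothing apart from their carbonyl oxygens.

No bond forms between two atoms that were apart in the reactant: every change besides the two breaks is a change of order between neighbours. When O10-C7 breaks, O10 stays on C6 alone. O10-C6 rises to a double bond, and C1-C6 drops to a single bond. C6, with its methyl group, is then the carbon of an acetyl group. C8-C1 rises to a double bond, and C8 keeps O5, which gives the ketene unit of `CC(=O)O[C:1](=[C:8]=[O:5])[C:6](C)=[O:10]`. The atoms that stay behind form the open chain O10, C6, C1, C8, O5, and C1 keeps the acetoxy group and now bears the acetyl group as well.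

When C7-C8 breaks, C7 leaves with O9 as `[C-:7]#[O+:9]`. C7-O9, drawn double in the ring, is drawn triple in that molecule, with a formal minus charge on carbon and a formal plus charge on oxygen. One molecule goes in, two come out, and the ring is gone.

At B3LYP-D3(BJ)/def2-SVP in the gas phase: electronic energies, counted from the minimum at the reactant end of the path; a bond's progress is the share made of its change in Wiberg bond order between the path's two ends. The barrier comes to 30.8 kcal/mol, the reaction energy to +23.2 kcal/mol. At the saddle point O10-C7 measures 2.20 Å (bond order 0.18) and C7-C8 measures 2.19 Å (bond order 0.27). 75%: so far, on the mean, the two breaking bonds have come at the saddle point; over 158 steps of the class, computed alike, the median is 69%, and the middle eight tenths run from 65% to 74%: this step lies at the upper edge of that span, within a point of its end. Halved at the median of their reaction energies, +18.8 kcal/mol, these steps show a median of 67% at the saddle points of the less uphill half and of 72% in the other half: in this class the bonds have come less far at the saddle points of the less uphill steps; this step is of the more uphill half. Three classes computed alike, in the order of their median reaction energies, each with that median and with the median of how far the bonds have come at its saddle points: 67 steps of the kind an allylboration of an aldehyde: -36.4 kcal/mol, 38%; 90 steps of the kind a [3,3]-sigmatropic rearrangement of an allylic imidate to an amide (the Overman type): -19.1 kcal/mol, 45%; this step's own class, 158 steps: +18.8 kcal/mol, 69%. Over the steps of this step's class the bond in O10-C7's place is the further along at the saddle point in 78 of every 100, the one in C7-C8's place in 0; in 22 the two are level or no call can be made; for this step no call can be made. Eight of ten or more of the steps of this step's class keep within 5 points of its median; allow for as much on a next step of the class; less far the less uphill that next step is.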